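In `COC(=O)Oc1ccc([N:6]2[CH2:9][C:5]2(C#N)C#N)cc1`, two cyano groups sit on C5, C9 is a methylene end, and N6 carries an aryl group with a methoxycarbonyloxy substituent in the para position. The nitrogen and both carbons form a three-membered ring. The step as drawn is `COC(=O)Oc1ccc([N:6]2[CH2:9][C:5]2(C#N)C#N)cc1>>COC(=O)Oc1ccc([N+:6](=[CH2:9])[C-:5](C#N)C#N)cc1`. As drawn, from left to right, this step is a ring opening of an aziridine to an azomethine ylide. Of the ring bonds, C5-C9 breaks, and no new bond forms. N6-C9 rises to a double bond in the drawing, and the product carries a positive formal charge on N6 and a negative one on C5.

Before the saddle point, a word on terms: the bond orders are of Wiberg's kind, in the IAO basis and the charges are IAO charges, at B3LYP-D3(BJ)/def2-SVP. How long is C5-C9 at the saddle point, how far has it travelled toward breaking, and what has become of N6-C9? Where between reactant and product does that point lie? The optimised structures have C5-C9 at 1.52 Å at the reactant end of the path and C5-C9 at 2.00 Å at the transition state. The bond orders are C5-C9 with a bond order of 0.51 and N6-C9 with a bond order of 1.23. C5-C9 has made 57% of its change in bond order, and the saddle point is central.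

How does the charge on each ring carbon compare between the two points? The calculation assigns a charge of 0.05 e on C5 at the reactant end of the path and a charge of -0.04 e on C5 at the transition state. The methylene end has a charge of -0.12 e on C9 at the reactant end of the path and a charge of -0.10 e on C9 at the transition state.

How high does the saddle point lie, and where does the step end? Barriers are counted from the minimum at the reactant end of the path; unless something else is named they are given in electronic energy, in the gas phase, at ωB97M-V/def2-TZVP//B3LYP-D3(BJ)/def2-SVP. With the saddle point and the minima on both sides kept as optimised at B3LYP-D3(BJ)/def2-SVP, the barrier in electronic energy above the minimum at the reactant end of the path in the gas phase comes to 24.3 kcal/mol at B3LYP-D3(BJ)/def2-SVP, 32.3 kcal/mol at M06-2X/6-311+G(d,p), 28.7 kcal/mol at PBE0-D3(BJ)/def2-TZVP, 30.0 kcal/mol at ωB97X-D/def2-SVP and 32.4 kcal/mol at ωB97M-V/def2-TZVP. One further calculation brings in a continuum: going from the gas phase to the SMD (solvation model based on density) continuum model of acetonitrile at B3LYP-D3(BJ)/def2-SVP, in electronic energy, lowers the barrier, counted from the reactant at its lowest located minimum, by 1.9 kcal/mol. The step closes with a reaction energy of 6.6 kcal/mol in electronic energy between the minima at the two ends of the path at ωB97M-V/def2-TZVP//B3LYP-D3(BJ)/def2-SVP in the gas phase.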